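`COCc1ccc(-[c:2]2[n:1][n:3][n:4](C)[n:8]2)cc1`

Two bonds have to break, C2-N1 and N4-N3, and no bond has to form between atoms that are unconnected in the reactant. What has to be made is bond order: C2-N8 and N3-N1, both ring bonds of the reactant, stand as triple bonds in the products as drawn. The reactant is `COCc1ccc(-[c:2]2[n:1][n:3][n:4](C)[n:8]2)cc1`, a tetrazole. Its five-membered ring holds one carbon atom and four nitrogen atoms. Going round the ring, C2 is joined to N1, N1 to N3, N3 to N4, N4 to N8, and N8 back to C2. Two substituents sit on this ring. N4 carries a methyl group. C2 carries a benzene ring, and at the position opposite its link to C2 this benzene ring bears a methoxymethyl group, a methylene unit joined through oxygen to a methyl group. N1, N3 and N8 carry no substituent. C2 and N4, the two atoms that bear the substituents, are thus also two of the atoms at which a ring bond breaks. The adjacent pair N1 and N3 leaves as a unit, the dinitrogen molecule `[N:1]#[N:3]`. The other three ring atoms stay connected in the sequence C2, N8, N4 and make up the open chain of `C[N-:4][N+:8]#[C:2]c1ccc(COC)cc1`, a nitrile imine. In this chain as drawn, N8 bears a formal positive charge, N4 a formal negative charge, and the molecule as a whole is neutral. The methyl group stays on N4, now a terminal atom of the chain. The benzene ring stays on C2, at the other end of the chain, and the methoxymethyl group keeps its place opposite C2 on that ring. One reactant thus gives two products, and every carbon atom ends up in the nitrile imine, while the dinitrogen carries no substituent.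
This reaction's class has a card, which rests on 39 reactions of our own computing; each is, as drawn, a loss of dinitrogen from a 2,5-disubstituted tetrazole to a nitrile imine, and has a path that joins its two ends; all of them have an acceptor group, an alkyl group or a substituted alkyl group as their varied group; the same holds of this reaction, which is not one of them. The level is ωB97M-V/def2-TZVP//B3LYP-D3(BJ)/def2-SVP in the gas phase, the energies are electronic, and a barrier counts from the minimum at the reactant end of the path. The card's barriers have a median of 51.5 kcal/mol, which is the card's estimate for this reaction; eight of ten lie between 45.7 kcal/mol and 52.9 kcal/mol. How far such an estimate carries, the members show: left out in turn and given the median of the others, they are missed by 2.3 kcal/mol on the mean; for 79% of them the estimate lies within two kcal/mol. For this reaction the calculation gives a barrier of 51.7 kcal/mol. Against the card's middle eight tenths this barrier lies inside the span. At 0.2 kcal/mol too low, the estimate's miss is smaller than the card's mean error of 2.3 kcal/mol. At the saddle point, C2-N1: between 1.78 Å and 1.83 Å in eight of ten of the card's reactions, 1.81 Å in their median, which is the estimate, 1.83 Å in the calculation, 0.02 Å apart; N4-N3: between 2.13 Å and 2.26 Å in eight of ten of the card's reactions, 2.16 Å in their median, which is the estimate, 2.15 Å in the calculation, 0.01 Å apart. By how far its bonds have changed, this is a late transition state.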